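`C[C:8]1=[C:1](F)[CH2:4][S:6](=O)(=O)[CH2:3]1>>C[C:8]([C:1](F)=[CH2:4])=[CH2:3].O=[S:6]=O`

`CC(C)O[C:1]1=[C:8](C)[CH2:3][S:6](=O)(=O)[CH2:4]1>>CC(C)O[C:1]([C:8](C)=[CH2:3])=[CH2:4].O=[S:6]=O`

The two reactions drawn here belong to one class: read from left to right, each is a cheletropic loss of sulfur dioxide from a 3-sulfolene to a diene.

Same skeleton in the fluoro member and the isopropoxy member: a five-membered ring of four carbons and one sulfur. Going round it, S6 is bonded to C3 and C4, C3 to C8 and C4 to C1, and the ring double bond is C1-C8. S6 also carries two doubly bonded oxygens, C8 carries a methyl group, and C3 and C4 are the two methylene carbons.

Bond changes, same for both members: two bonds break, C4-S6 and C3-S6, and no new bond forms between separate atoms. Within the carbon chain, C1-C8 drops to a single bond, while C4-C1 and C8-C3 each rise to a double bond.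

The one group that differs sits on C1: a fluorine atom in the fluoro member, an isopropoxy group attached through its oxygen in the isopropoxy member. C1 keeps all its neighbours, but it is one of the two alkene carbons of the ring and is directly bonded to C4, one of the two carbons that part from S6.

Products: sulfur dioxide and an open-chain diene, its carbon chain running C3, C8, C1, C4, with the methyl group on C8 and the varied group on C1.

Which barrier is the lower is said only for gaps over 1.0 kcal/mol; one set of geometries, from the gas phase, serves both media; the kind of energy and the level stay the same throughout: electronic energy, at B3LYP-D3(BJ)/def2-SVP; both members' barriers are counted from the reactant at its lowest located minimum.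

In the gas phase the calculation gives 20.0 kcal/mol for the fluoro member and 18.0 kcal/mol for the isopropoxy member; the gap is 2.0 kcal/mol, and the lower barrier is the isopropoxy member's.

The fluoro member's barrier stands at 20.6 kcal/mol and the isopropoxy member's at 18.2 kcal/mol in a conductor-like polarizable continuum model of toluene: the two lie 2.4 kcal/mol apart, and the isopropoxy member has the lower barrier.

The fluoro member's barrier moves by +0.6 kcal/mol from the gas phase to the conductor-like model of toluene, the isopropoxy member's by +0.2 kcal/mol; taken as the isopropoxy member's barrier less the fluoro member's, the gap is -2.0 kcal/mol in the gas phase and -2.4 kcal/mol in the conductor-like model of toluene, a move of 0.4 kcal/mol.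

Taking the counted pairs of the class together, 397 pairs of 293 reactions, by size, the median move is 0.6 kcal/mol for a barrier and 0.4 kcal/mol for a gap, and eight gaps of ten move by 0.8 kcal/mol or less; 225 of the pairs have a gap that is called in the gas phase: in the conductor-like model of toluene the order is kept in 197 of these, turned round in none and too close to call in 28; the count takes in this pair too.

If a further pair of this class is in question, the gap in the conductor-like model of toluene is estimated as the gap in the gas phase, plus or minus 0.8 kcal/mol in eight cases of ten; a single barrier moves further, though by less than twice as much: 0.6 kcal/mol in the median against 0.4 kcal/mol; these numbers leave aside how near the continuum model comes to the truth.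

The gap of this pair moves by 0.4 kcal/mol, which lies within the 0.8 kcal/mol that covers eight cases of ten; the pair's order holds: the isopropoxy member has the lower barrier in the gas phase and in the conductor-like model of toluene.

How often such an estimate holds was counted on some computed cases of the class; for further cases it may hold less often.

Outside that comparison, on the same geometries, the more reliable ωB97M-V/def2-TZVP gives gas-phase barriers of 33.9 kcal/mol for the fluoro member and 31.7 kcal/mol for the isopropoxy member.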